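`CCO[C@@H](C)[CH:4]=[O+:5][BH3-:3]`

The aldehyde carbon C4 in `CCO[C@@H](C)[CH:4]=[O+:5][BH3-:3]>>CCO[C@@H](C)[CH2:4][O:5][BH2:3]` carries one hydrogen and a neighbouring stereocentre that bears a methyl group and an ethoxy group. The step drawn here, read from left to right, is a hydride shift from boron to carbon in the Lewis adduct of a borane and a carbonyl compound. In the reactant, the oxygen O5 is doubly bonded to C4 and singly bonded to the boron B3. O5 carries a formal positive charge, and B3, which holds three hydrogens including H3, carries a formal negative charge. H3 passes from B3 to C4: the B3-H3 bond breaks and the new H3-C4 bond forms. C4-O5 drops to a single bond. The product is an alkoxyborane in which C4 is a methylene carbon, B3 bears two hydrogens, and neither O5 nor B3 carries a formal charge. The structures are the gas-phase ones throughout, and a solvent model is laid on them in single-point calculations; every barrier here is an electronic energy at B3LYP-D3(BJ)/def2-SVP; barriers are heights above the reactant at its lowest located minimum. This step's barrier is 16.1 kcal/mol in the gas phase and 18.7 kcal/mol in a conductor-like polarizable continuum model of acetonitrile, and the shift is +2.6 kcal/mol. Across the 257 steps counted in this class, the shift of the barrier has +2.8 kcal/mol as its median and +2.0 kcal/mol to +3.4 kcal/mol as the span of eight in ten; this step belongs to those counted and lies within that span. With a further step of the class in view, the estimate of the barrier in the conductor-like model of acetonitrile is the value in the gas phase plus 2.8 kcal/mol; the margin that goes with the estimate is 0.8 kcal/mol, the span's greatest distance from the median; the margin is on the shift alone, not on how true the continuum model is. Carried out on this step, the rule gives 16.1 kcal/mol plus 2.8 kcal/mol, that is 18.9 kcal/mol; in the conductor-like model of acetonitrile the calculation finds 18.7 kcal/mol; the two lie 0.2 kcal/mol apart, inside the margin; had nothing been added, 2.6 kcal/mol would lie between the two.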